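Take `Cc1ccnc[c:5]1[NH:6][C:3](=[O:1])[c:7]1c(CC(N)=O)c(-c2ccc(Cl)cc2)n(-c2ccccc2Cl)[n:2]1`, case A, and start at its methyl group, which sits on a pyridine ring. The ring carbon next to the methyl-bearing carbon is C5, and C5-N6 leads out of the ring. N6 carries H6 and C3; C3 carries O1 and C7, a carbon of a pyrazole ring in which N2 is bonded to C7. The rest of that ring holds a carbamoylmethyl arm and two chlorophenyl groups, one of them on a ring nitrogen.

Now take `COc1nc2c(c[c:8]1[NH:11][C:13]([c:9]1ccc(C(C)(C)C)cc1)=[O:10])CCCC2`, case B, and start at its methoxy group, also on a pyridine ring, here fused to a saturated carbocycle. The ring carbon next to the methoxy-bearing carbon is C8, bonded to N11. N11 carries H11 and C13; C13 carries O10 and C9, a carbon of a benzene ring with a tertiary butyl group at the opposite position.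

The step, each time, is a turn about the bond from carbon to nitrogen in an N-aryl amide. At the moving part the two drawings are alike: a nitrogen with one hydrogen, a pyridine carbon and a carbonyl carbon. They differ one atom out. C7 has the ring nitrogen N2 as a neighbour, whereas the ring neighbours of C9 are carbons. The neural network potential OrbMol v2 produced energies and coordinates.

Case A comes first. In the form it leaves C5 of case A stands on the side of O1, and in the form it reaches H6 does. C3-N6 of case A moves from 1.35 Å through 1.44 Å in the transition structure to 1.36 Å. At the transition state the contact H6···N2 of case A comes to 3.3 Å; it is 2.2 Å in the form it leaves and 3.8 Å in the form it reaches. OrbMol v2 was fitted to ωB97M-V/def2-TZVPD. The group joined through C5-N6 of case A turns as well. Barriers count from the starting minimum, as gas-phase electronic energy. The path crosses a saddle point 20.2 kcal/mol above the start for case A. A single starting conformer stands behind each barrier. The step of case A ends 5.5 kcal/mol above its start.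

Case B follows with its own labels. C8 and H11 of case B trade places: C8 is on the side of O10 in the form it leaves, H11 in the form it reaches. C13-N11 of case B reads 1.45 Å at the saddle, against 1.37 Å in the form it leaves and 1.37 Å in the form it reaches. The group joined through C8-N11 of case B turns as well. A turn about C13-C9 of case B comes with the motion. The path makes a climb of 14.8 kcal/mol to the saddle point for case B. One transition state was found per molecule, and others may exist. The end of case B lies 3.9 kcal/mol above the start. The barrier of case A is 5.4 kcal/mol higher than that of case B. The drawings hold different rings at C7 and C9, and different groups beside C5 and C8. These are different molecules, so a gap in barrier need not come from the axis alone.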